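`CN(C)C(=O)[C:1]1=[CH:4][CH2:7][C:8](=O)[O:6][CH2:3]1`

Two bonds have to be broken, C7-C8 and C3-O6, and no bond has to be made between atoms that start apart; what gets made here is double bonds out of single ones. C7-C4 rises to a double bond, C1-C3 rises to a double bond and O6-C8 rises to a double bond, while C4-C1 drops to a single bond. The whole change, drawn with its labels, is `CN(C)C(=O)[C:1]1=[CH:4][CH2:7][C:8](=O)[O:6][CH2:3]1>>CN(C)C(=O)[C:1]([CH:4]=[CH2:7])=[CH2:3].O=[C:8]=[O:6]`.

The starting material, `CN(C)C(=O)C1=CCC(=O)OC1`, is a six-membered ring of five carbons and one oxygen: a cyclic ester with one carbon-carbon double bond in the ring. Walk round it in its labelled form, `CN(C)C(=O)[C:1]1=[CH:4][CH2:7][C:8](=O)[O:6][CH2:3]1`. C1 carries the dimethylamide group and is double-bonded to C4, which carries one hydrogen. C4 is joined to C7, a methylene group, and C7 is joined to C8, the carbonyl carbon of the ester. C8 is joined to the ring oxygen O6, O6 is joined to C3, another methylene group, and C3 is bonded to C1, which brings the walk back to its start.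

The ring comes apart into two molecules, and neither product has a ring. C8 leaves with both of its oxygens as carbon dioxide, `O=[C:8]=[O:6]`, with O6 as one of its two doubly bonded oxygens. The four remaining ring carbons stay joined as the chain C3, C1, C4, C7 and make up the diene `[CH2:7]=[CH:4][C:1](=[CH2:3])C(=O)N(C)C`, with methylene ends at C3 and C7. The dimethylamide group stays on C1, an inner carbon of the diene, and C4, the other inner carbon, keeps its one hydrogen. The amide carbonyl and the two methyl groups on nitrogen are carried over untouched.

For this reaction's class there is a card, counted over 34 reactions that we computed ourselves; as drawn, each is a retro-hetero-Diels-Alder loss of carbon dioxide from a 3,6-dihydro-2-pyranone to a diene, and each has a path that joins its two ends; all of them start from a 3,6-dihydro-2-pyranone with a group at position 5. At ωB97M-V/def2-TZVP//B3LYP-D3(BJ)/def2-SVP in the gas phase, all energies are electronic; a barrier counts from the minimum at the reactant end of the path. The card's barriers have a median of 46.3 kcal/mol; eight of ten lie between 44.6 kcal/mol and 47.2 kcal/mol. With each member left out in turn, the median of the others misses its barrier by 0.8 kcal/mol on the mean and comes within two kcal/mol for 85% of them. Made without this reaction, the estimate is 46.3 kcal/mol. Computed for this reaction itself, the barrier is 44.0 kcal/mol. Against the card's middle eight tenths this barrier lies under the span's lower end. The estimate came out 2.3 kcal/mol too high, a miss larger than the card's mean error of 0.8 kcal/mol. At the saddle point, for C7-C8 the card's middle eight tenths run from 1.77 Å to 1.82 Å, the card's estimate is 1.79 Å, the calculated length 1.78 Å; for C3-O6 the card's middle eight tenths run from 2.13 Å to 2.18 Å, the card's estimate is 2.16 Å, the calculated length 2.18 Å. As judged by how far its bonds have changed, the saddle point is central.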